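`COC[C:5]#[N+:6][CH2-:1].C[C:3](C)=[N:8]CC#N`

In both reactions the same molecule takes part, `COC[C:5]#[N+:6][CH2-:1]`, with its methoxymethyl group on C5 and its methylene end at C1, and in both it meets an imine whose carbon C3 bears two methyl groups. The reaction of the cyanomethyl member is drawn as `COC[C:5]#[N+:6][CH2-:1].C[C:3](C)=[N:8]CC#N>>COC[C:5]1=[N:6][CH2:1][N:8](CC#N)[C:3]1(C)C`, and that of the trifluoromethyl member as `COC[C:5]#[N+:6][CH2-:1].C[C:3](C)=[N:8]C(F)(F)F>>COC[C:5]1=[N:6][CH2:1][N:8](C(F)(F)F)[C:3]1(C)C`. In each of them C5-C3 forms and C1-N8 forms, C5-N6 drops from a triple to a double bond, and C3-N8 drops to a single bond. The product in both cases holds a five-membered ring.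

One thing is changed: the group on N8. The imine `C[C:3](C)=[N:8]CC#N` carries cyanomethyl there, and the imine `C[C:3](C)=[N:8]C(F)(F)F` carries trifluoromethyl. N8 gains a bond in the reaction, so the changed group stands directly on a reacting atom. What does this one exchange do to the barrier? Where do the two transition states differ, and where does each step end?

What follows is electronic energy at ωB97M-V/def2-TZVP on geometries from B3LYP-D3(BJ)/def2-SVP in the gas phase, with each barrier counted from the separated molecules, wherever nothing else is named. For this exchange on N8, from the trifluoromethyl member to the cyanomethyl member the barrier in electronic energy above the separated molecules at ωB97M-V/def2-TZVP//B3LYP-D3(BJ)/def2-SVP in the gas phase goes up by 3.8 kcal/mol, from 1.1 kcal/mol to 4.9 kcal/mol.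

The group stands on N8. The bond to ask about next is C1-N8. In the optimised structures, C1-N8 at the transition state of the cyanomethyl member, 2.46 Å, is shorter than that bond at the transition state of the trifluoromethyl member, 2.62 Å. The other forming bond is C5-C3, between the carbon that carries the methoxymethyl group and the carbon that carries the two methyl groups. Here the calculation puts C5-C3 at 2.16 Å at the transition state of the cyanomethyl member beside C5-C3 at 2.13 Å at the transition state of the trifluoromethyl member.

Bond orders are Wiberg bond orders in the IAO basis, at B3LYP-D3(BJ)/def2-SVP. Where on the path do the two structures stand? The transition state is early in both members. The forming bonds can also be taken as a pair: the mean share of their change in bond order that the two forming bonds have made at the transition state of the trifluoromethyl member, 27%, and that at the transition state of the cyanomethyl member, 29%, are about the same. How evenly do they change? The synchronicity at the transition state of the cyanomethyl member, 0.76, is larger than that at the transition state of the trifluoromethyl member, 0.58. In the trifluoromethyl member, which of the two has come further? C5-C3 is further along than C1-N8 at the transition state of the trifluoromethyl member.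

At the far end of the step, the reaction energy in electronic energy between the separate, relaxed molecules of the two sides at ωB97M-V/def2-TZVP//B3LYP-D3(BJ)/def2-SVP in the gas phase for the cyanomethyl member, -65.3 kcal/mol, is higher than that for the trifluoromethyl member, -67.2 kcal/mol. Beside the first pair of barriers stands a second: the barrier in electronic energy above the separated molecules at B3LYP-D3(BJ)/def2-SVP in the gas phase for the cyanomethyl member, 1.1 kcal/mol, is higher than that for the trifluoromethyl member, -2.2 kcal/mol.

And the C1-N8 distance at the transition state, does it go along with the barrier here?

In this pair the lower barrier in electronic energy above the separated molecules at ωB97M-V/def2-TZVP//B3LYP-D3(BJ)/def2-SVP in the gas phase goes with the longer C1-N8 distance at the transition state.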